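Which bonds change in the step `F[C:6]1=[CH:9][CH2:7][N:1]=[N:4][CH2:8]1>>F[C:6]([CH:9]=[CH2:7])=[CH2:8].[N:1]#[N:4]`, and where does this step stand in its class? C7 and C8, the two carbons that part from nitrogen, are methylene groups. C8 is bonded to C6, which bears the fluorine, and C7 is bonded to C9, which bears one hydrogen. The step drawn here, read from left to right, is a retro-Diels-Alder loss of dinitrogen from a 3,6-dihydropyridazine to a diene. The reactant, `F[C:6]1=[CH:9][CH2:7][N:1]=[N:4][CH2:8]1`, is a six-membered ring of four carbons and two nitrogens, with one double bond between C6 and C9 and another between N1 and N4. The product side holds two molecules: `[CH2:7]=[CH:9][C:6](=[CH2:8])F`, an open chain running C8, C6, C9, C7 with the fluorine on C6, and `[N:1]#[N:4]`, dinitrogen. The bonds C7-N1 and C8-N4 break, and the ring opens there. No pair of atoms gains a bond that it lacked in the reactant. C7-C9 rises to a double bond, and C6-C8 rises to a double bond. C9-C6 drops to a single bond. N4-N1 rises to a triple bond. One set of geometries, optimised at B3LYP-D3(BJ)/def2-SVP, serves both levels; a reaction energy is the difference between the separate, relaxed molecules of the two sides; the energies are electronic, in the gas phase. The reaction energy of this step is -38.5 kcal/mol at B3LYP/def2-SVP, -34.7 kcal/mol at B3LYP-D3(BJ)/def2-SVP: a shift of +3.8 kcal/mol. Within the class, over 345 counted steps, the shift has a median of +3.9 kcal/mol, eight of ten from +3.3 kcal/mol to +5.6 kcal/mol; among those counted, this step lies inside that span. With a further step of this class in hand, the estimate of the reaction energy at B3LYP-D3(BJ)/def2-SVP is the value at B3LYP/def2-SVP plus 3.9 kcal/mol; 1.7 kcal/mol is the margin, that span's farthest reach from its median; that margin is on the change of level alone. This step by the rule: -38.5 kcal/mol plus 3.9 kcal/mol comes to -34.6 kcal/mol; at B3LYP-D3(BJ)/def2-SVP the calculation gives -34.7 kcal/mol, 0.1 kcal/mol away, inside the margin.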